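`CCOC(=O)CC[C@H:9]([CH3:8])[O:5][C:6](SC)=[S:3]`

A: Start at C9. It carries O5, the methyl carbon C8 and a chain of two methylene groups that runs on to an ethyl ester. O5 is bonded to C6, and C6 bears a doubly bonded sulfur, S3, along with a methylthio group.

B: And what is drawn for that arrangement?

A: Written out with its labels, the step is `CCOC(=O)CC[C@H:9]([CH3:8])[O:5][C:6](SC)=[S:3]>>CCOC(=O)CC[CH:9]=[CH2:8].CS[C:6](=[O:5])[SH:3]`. As drawn, from left to right, this step is a Chugaev elimination.

B: Which bonds change, going by the two sides of the drawing?

A: The H8-S3 bond forms. The H8-C8 bond breaks, and C9-O5 breaks. C8-C9 rises to a double bond, O5-C6 rises to a double bond, and C6-S3 drops to a single bond. One product is the alkene that keeps the ester chain; the other keeps C6, O5, S3 and the methylthio group, with the former H8 now on S3.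

B: What does the saddle point look like, and where was it found?

A: At the saddle point the reacting atoms form a ring of six atoms. The saddle point and the minima on both sides were optimised at B3LYP-D3(BJ)/def2-SVP, and every other level is a single point on those geometries. Here the level is B3LYP-D3(BJ)/def2-SVP in the gas phase, energies are told in electronic energy and a barrier is measured from the reactant at its lowest located minimum, save where something else is named.

B: Two questions are open, then. How high is the barrier, and how much does the number differ from level to level?

A: For the level of the geometries, the calculation gives a 34.4 kcal/mol barrier in electronic energy above the reactant at its lowest located minimum at B3LYP-D3(BJ)/def2-SVP in the gas phase.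

B: And the next basis set?

A: That single point yields a 33.8 kcal/mol barrier in electronic energy above the reactant at its lowest located minimum at B3LYP-D3(BJ)/def2-TZVP//B3LYP-D3(BJ)/def2-SVP in the gas phase.

B: The third level?

A: There the computed value is a 41.8 kcal/mol barrier in electronic energy above the reactant at its lowest located minimum at M06-2X/6-311+G(d,p)//B3LYP-D3(BJ)/def2-SVP in the gas phase.

B: Now the two sides as separate molecules. What lies between them?

A: The calculation finds a reaction energy that comes to 21.9 kcal/mol in electronic energy between the separate, relaxed molecules of the two sides at B3LYP-D3(BJ)/def2-SVP in the gas phase. The second level brings a reaction energy that comes to 14.5 kcal/mol in electronic energy between the separate, relaxed molecules of the two sides at B3LYP-D3(BJ)/def2-TZVP//B3LYP-D3(BJ)/def2-SVP in the gas phase. The third level brings a reaction energy that comes to 19.8 kcal/mol in electronic energy between the separate, relaxed molecules of the two sides at M06-2X/6-311+G(d,p)//B3LYP-D3(BJ)/def2-SVP in the gas phase.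

B: Back to the barrier. How far does each single point stand from the level of the geometries?

A: In the calculation, from B3LYP-D3(BJ)/def2-SVP to B3LYP-D3(BJ)/def2-TZVP//B3LYP-D3(BJ)/def2-SVP the barrier, counted from the reactant at its lowest located minimum, moves by 0.6 kcal/mol: the two values count as about the same; both barriers are in electronic energy in the gas phase.

B: And for the third level?

A: On that count, from B3LYP-D3(BJ)/def2-SVP to M06-2X/6-311+G(d,p)//B3LYP-D3(BJ)/def2-SVP the barrier, counted from the reactant at its lowest located minimum, rises by 7.4 kcal/mol; both barriers are in electronic energy in the gas phase.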